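In `c1csc([C:5]#[N+:8][O-:4])c1.C/[CH:9]=[CH:6]/Cl>>C[C@H:9]1[O:4][N:8]=[C:5](c2cccs2)[C@@H:6]1Cl` the bonds I have to make are C5-C6 and O4-C9. Nothing is drawn as broken outright, but C6-C9 drops to a single bond, and C5-N8, a triple bond in `[O-:4][N+:8]#[C:5]c1cccs1`, stands as a double bond in the product. C5 carries the thiophene ring, C6 the chlorine and C9 the methyl group, and `C[C@H:9]1[O:4][N:8]=[C:5](c2cccs2)[C@@H:6]1Cl` has a five-membered ring made of O4, N8, C5, C6 and C9. The step drawn here, read from left to right, is a 1,3-dipolar cycloaddition of a nitrile oxide to an alkene. At the saddle point the reacting atoms form a ring of five atoms.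

The saddle point and the minima on both sides were optimised at B3LYP-D3(BJ)/def2-SVP, and every other level here is a single point on those geometries. Anyone planning to put these two partners in a flask has a few plain questions. How high is the barrier? What is the reaction energy? How far do those numbers differ from one level to the next?

Here the level is B3LYP-D3(BJ)/def2-SVP in the gas phase, energies are told in electronic energy and a barrier is measured from the separated molecules, save where something else is named. For this pair the calculation finds a barrier that comes to 9.4 kcal/mol above the separated molecules, in electronic energy at B3LYP-D3(BJ)/def2-SVP in the gas phase. The whole step comes with a -44.5 kcal/mol reaction energy between the separate, relaxed molecules of the two sides, in electronic energy at B3LYP-D3(BJ)/def2-SVP in the gas phase.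

The next two levels to read share one functional and differ in basis set. The single point with the Pople basis brings a barrier that comes to 16.3 kcal/mol above the separated molecules, in electronic energy at B3LYP/6-31G(d)//B3LYP-D3(BJ)/def2-SVP in the gas phase. Beside it stands a -40.5 kcal/mol reaction energy between the separate, relaxed molecules of the two sides, in electronic energy at B3LYP/6-31G(d)//B3LYP-D3(BJ)/def2-SVP in the gas phase. In electronic energy in the gas phase, the change from B3LYP-D3(BJ)/def2-SVP to B3LYP/6-31G(d)//B3LYP-D3(BJ)/def2-SVP raises the barrier, counted from the separated molecules, by 6.9 kcal/mol. Changing the basis set brings a barrier that comes to 17.5 kcal/mol above the separated molecules, in electronic energy at B3LYP/def2-SVP//B3LYP-D3(BJ)/def2-SVP in the gas phase. For the whole step there is a -36.7 kcal/mol reaction energy between the separate, relaxed molecules of the two sides, in electronic energy at B3LYP/def2-SVP//B3LYP-D3(BJ)/def2-SVP in the gas phase. In electronic energy in the gas phase, the change from B3LYP-D3(BJ)/def2-SVP to B3LYP/def2-SVP//B3LYP-D3(BJ)/def2-SVP raises the barrier, counted from the separated molecules, by 8.1 kcal/mol.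

Then comes a further pair, again one functional with two basis sets. The split-valence basis brings a barrier that comes to 10.0 kcal/mol above the separated molecules, in electronic energy at PBE0-D3(BJ)/def2-SVP//B3LYP-D3(BJ)/def2-SVP in the gas phase. Its partner figure for the whole step is a -50.3 kcal/mol reaction energy between the separate, relaxed molecules of the two sides, in electronic energy at PBE0-D3(BJ)/def2-SVP//B3LYP-D3(BJ)/def2-SVP in the gas phase. In electronic energy in the gas phase, the change from B3LYP-D3(BJ)/def2-SVP to PBE0-D3(BJ)/def2-SVP//B3LYP-D3(BJ)/def2-SVP moves the barrier, counted from the separated molecules, by 0.6 kcal/mol: the two values count as about the same. The triple-zeta basis brings a barrier that comes to 12.5 kcal/mol above the separated molecules, in electronic energy at PBE0-D3(BJ)/def2-TZVP//B3LYP-D3(BJ)/def2-SVP in the gas phase. With it comes a -47.7 kcal/mol reaction energy between the separate, relaxed molecules of the two sides, in electronic energy at PBE0-D3(BJ)/def2-TZVP//B3LYP-D3(BJ)/def2-SVP in the gas phase. In electronic energy in the gas phase, the change from B3LYP-D3(BJ)/def2-SVP to PBE0-D3(BJ)/def2-TZVP//B3LYP-D3(BJ)/def2-SVP raises the barrier, counted from the separated molecules, by 3.1 kcal/mol.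

One level remains on my list, and its single point brings a barrier that comes to 14.8 kcal/mol above the separated molecules, in electronic energy at M06-2X/6-311+G(d,p)//B3LYP-D3(BJ)/def2-SVP in the gas phase. For the whole step it brings a -50.2 kcal/mol reaction energy between the separate, relaxed molecules of the two sides, in electronic energy at M06-2X/6-311+G(d,p)//B3LYP-D3(BJ)/def2-SVP in the gas phase. In electronic energy in the gas phase, the change from B3LYP-D3(BJ)/def2-SVP to M06-2X/6-311+G(d,p)//B3LYP-D3(BJ)/def2-SVP raises the barrier, counted from the separated molecules, by 5.4 kcal/mol.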